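`O=[C:6]1[O:2][CH2:3][CH:1]=[CH:5][C@H:4]1C1CCC1`

A cyclobutyl group sits on C4 of `O=[C:6]1[O:2][CH2:3][CH:1]=[CH:5][C@H:4]1C1CCC1`, and C4 is bonded directly to the carbonyl carbon C6; at the other end of the ester group, the ring oxygen O2 is bonded to the methylene carbon C3. The step as drawn is `O=[C:6]1[O:2][CH2:3][CH:1]=[CH:5][C@H:4]1C1CCC1>>O=[C:6]=[O:2].C1CC(/[CH:4]=[CH:5]\[CH:1]=[CH2:3])C1`. The step drawn here, read from left to right, is a retro-hetero-Diels-Alder loss of carbon dioxide from a 3,6-dihydro-2-pyranone to a diene. The reactant is a cyclic ester whose six-membered ring runs through C6, O2, C3, C1, C5 and C4. C6 carries the exocyclic carbonyl oxygen and has single bonds to O2 and C4. C3 bears two hydrogens and is bonded to C1. C1 and C5 each bear one hydrogen and share the one carbon-carbon double bond of the ring. C4 is the ring's one substituted carbon: it bears the cyclobutyl group and one hydrogen, is bonded to C5 and C6, and is the stereocentre of the reactant. The reaction breaks two bonds of the ring, C4-C6 and C3-O2, and no new sigma bond forms. C4-C5 rises to a double bond. C1-C3 rises to a double bond. C5-C1 drops to a single bond. O2-C6 rises to a double bond. Two molecules result from the one ring. One is carbon dioxide, `O=[C:6]=[O:2]`, with C6 now bearing two double bonds to oxygen. The other is the open-chain diene `[CH2:3]=[CH:1]/[CH:5]=[CH:4]\C1CCC1`, whose four-carbon chain has the cyclobutyl group at C4, a terminal methylene group at C3, and a cis arrangement drawn across C4-C5. The stereocentre at C4 is gone, and the four-membered ring of the cyclobutyl group is intact. Counted from the reactant at its lowest located minimum; in this class one molecule passes through the saddle point; all at B3LYP-D3(BJ)/def2-SVP in the gas phase, the geometries and harmonic frequencies too. Zero-point energy is what a molecule's vibrations keep at absolute zero; a barrier takes in its change from starting point to saddle point. 43.7 kcal/mol in electronic energy, 41.3 kcal/mol with zero-point energy: a correction of -2.4 kcal/mol. Four in five of 491 counted reactions of the class show a correction from -2.8 kcal/mol to -2.1 kcal/mol, median -2.5 kcal/mol. What to try on a further reaction of the class: take off 2.5 kcal/mol, allow a margin of 0.4 kcal/mol; at least four cases in five stayed inside that. Here: 41.2 kcal/mol with the median correction, 41.3 kcal/mol by the calculation: 0.1 kcal/mol apart, inside the margin.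

How often such an estimate holds was counted on some computed cases of the class; for further cases it may hold less often.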